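We put the step on the board: `c12c(nccc1O[C@H]1CC[C@H](CC1)C)sc(c2NC(=O)c1ccc(cc1)-[c:4]1[n:5][n:6][c:8](C)[n:9][n:11]1)C(=O)N.C1[CH:3]=[CH:2]C1>>[N:5]1[C@:4]2([N:11]=[N:9][C@@:8]([C@@H:3]3[C@H:2]2CC3)(C)[N:6]=1)c1ccc(C(Nc2c3c(O[C@H]4CC[C@H](CC4)C)ccnc3sc2C(N)=O)=O)cc1`.

The forecaster reasoned that the electron-poor tetrazine ring of the substrate would act as the diene and the cyclobutene as its partner. The forecaster judged the cyclobutene double bond a weak nucleophile with no donor groups. It thought the four-membered ring would ease the distortion cost compared with a plain alkene. It also thought this alkene would be much less activated than the most reactive dienophiles.

Let us stay with the forecaster and turn to the substituents on the ring. The forecaster expected the methyl group on C8 to reduce the electrophilicity of the tetrazine slightly. The forecaster argued that the aryl group on C4 would be mildly withdrawing and would roughly offset the methyl group. Substituents on both ring carbons should add some cost. The aryl group should also have to twist somewhat with the pyramidalisation of C4. From these terms the forecaster inferred a figure for the barrier.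

Then we come to the shape of the transition state. The forecaster expected a small difference between the two forming bonds. It reasoned that bonding at C8 would push electron density into the ring and toward C4, where the aryl group could stabilise it. It thought C8 would also be the more accessible centre. The forecaster concluded that C8-C3 would be slightly shorter than C4-C2. It guessed a length for each of these two bonds.

Now we turn to the calculation. In kind, the step is a cycloaddition of an alkene to a tetrazine, as far as the bicycle that still holds nitrogen. The origin of energies and coordinates is the neural network potential OrbMol v2. The potential approximates ωB97M-V/def2-TZVPD. Energies and geometries both carry a correction from a small network trained on like steps at the potential's target DFT level. Gas-phase electronic energy is meant, counted from the complex of the two partners.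

How high is the climb? The calculation yields a barrier that comes to 15.1 kcal/mol. The blind forecast of 16.0 kcal/mol for the barrier ended up 0.9 kcal/mol too high. On the product side we have a -23.3 kcal/mol reaction energy from start to end of the path. The barrier is counted from a single arrangement and conformer of the partners, and a lower one is not ruled out.

Let us read the drawn structures again before we look at the bonds. In the reactants C8 bears the methyl group, C4 bears the aryl group, and both carbons belong to the six-membered ring with N9, N11, N5 and N6. In the product C4-C2 and C8-C3 are new bonds. There N9-N11 and N5-N6 are drawn as double bonds, while N11-C4, C4-N5, C8-N9 and C8-N6 are drawn as single bonds. C2-C3 drops to a single bond, inside the four-membered ring.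

How does the saddle point stand between these two drawings? The charges and the Wiberg bond orders are from GFN2-xTB. Between the alkene carbons we find a C2-C3 bond order of 1.52 in the transition state. Around C4 the ring shows an N11-C4 bond order of 1.23 and a C4-N5 bond order of 1.24. Around C8 it shows a C8-N9 bond order of 1.23 and a C8-N6 bond order of 1.23. The two nitrogen pairs carry an N9-N11 bond order of 1.54 and an N5-N6 bond order of 1.53. The new bonds stand at a C4-C2 bond order of 0.27 and a C8-C3 bond order of 0.31.

Now we take the distances of these two bonds. In the product we read a C4-C2 distance of 1.55 Å at the product end and a C8-C3 distance of 1.54 Å at the product end of the path. At the saddle point the optimised structure shows C4-C2 measuring 2.18 Å at the transition state. The forecast of 2.25 Å for C4-C2 was 0.07 Å too long. The partner bond on the methyl side shows C8-C3 of length 2.12 Å at the saddle. The guess of 2.18 Å for C8-C3 turned out 0.06 Å too long.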